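`[CH2:3]=[N+:6]=[N-:4].c1coc([C:7]#[CH:2])n1`

The ring of atoms in which the bonds change runs C3, N6, N4, C7, C2 in the reaction `[CH2:3]=[N+:6]=[N-:4].c1coc([C:7]#[CH:2])n1>>c1coc([C:7]2=[CH:2][CH2:3][N:6]=[N:4]2)n1`. As drawn, from left to right, this step is a 1,3-dipolar cycloaddition of a diazo compound to an alkyne. On the left stand two separate molecules. One is diazomethane, a chain of three heavy atoms: the methylene carbon C3, the central nitrogen N6 with a formal plus charge, and the end nitrogen N4 with a formal minus charge. The other is an alkyne on an oxazole ring. Its carbon C7 is joined to the ring carbon that lies between the ring oxygen and the ring nitrogen, and its terminal carbon C2 carries one hydrogen. On the right stands one uncharged molecule, in which a new five-membered ring with two neighbouring nitrogens is linked through C7 to the oxazole ring. Two bonds are new: C3-C2 joins the methylene carbon to the terminal alkyne carbon, and N4-C7 joins the end nitrogen to the alkyne carbon that bears the oxazole ring. C3-N6, double on the left, drops to a single bond. C2-C7, triple on the left, is a double bond on the right. The formal charges on N6 and N4 are gone from the product. Geometries, harmonic frequencies and energies are all computed at B3LYP-D3(BJ)/def2-SVP in the gas phase; throughout this class two molecules become one; the two reaction energies told here are taken between the separate, relaxed molecules of the two sides, as the product side's energy less the reactant side's; 298.15 K, every species an ideal gas at 1 atm. This step's reaction energy: -57.3 kcal/mol in electronic energy, -40.0 kcal/mol in free energy; the correction is +17.3 kcal/mol. Two molecules end as one, so free motion has turned into vibration: the entropy term alone comes to +13.6 kcal/mol; the remaining +3.7 kcal/mol of the correction comes from zero-point energy and thermal enthalpy. Over all 22,021 computed steps in which two molecules become one, whatever their class, none larger than 28 non-hydrogen atoms, the median correction is +18.1 kcal/mol, four in five from +16.1 kcal/mol to +19.7 kcal/mol; a step of an unknown class can go by this: add 18.1 kcal/mol to its electronic reaction energy, give or take 2.0 kcal/mol. The margin is too narrow for some kinds of joining, though, whose correction is only about 15 kcal/mol. In this class by itself 479 steps are counted: a median correction of +17.6 kcal/mol, with four in five from +15.8 kcal/mol to +19.3 kcal/mol; this step's own correction lies inside that range. Knowing the class sharpens the estimate: add 17.6 kcal/mol to the electronic reaction energy of a further step to reach the one in free energy, margin 1.8 kcal/mol, that range's farthest reach from its median; a margin here is on the correction alone, not on the reaction energy's own accuracy. On this step, by the count of molecules alone, -57.3 kcal/mol plus 18.1 kcal/mol gives -39.2 kcal/mol, 0.8 kcal/mol from the computed -40.0 kcal/mol: inside the count's margin of 2.0 kcal/mol. The class's rule on this step: -57.3 kcal/mol plus 17.6 kcal/mol gives -39.7 kcal/mol, 0.3 kcal/mol from the computed -40.0 kcal/mol, inside the class's margin of 1.8 kcal/mol; of the two the class's rule lands nearer.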